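Reading `CCC[C@@H:6]([CH:3]=[CH2:9])[N+:4](C)(C)[O-:7]>>CCC/[CH:6]=[CH:3]/[CH2:9][O:7][N:4](C)C` from the left, the reacting carbon C6 carries a propyl chain and a vinyl group made up of C3 and C9, and the nitrogen N4 bonded to it carries two methyl groups and the oxygen O7.

The step drawn here, read from left to right, is a [2,3]-Meisenheimer rearrangement of an allylic amine oxide.

The molecule on the left is neutral overall, with its charges drawn on neighbouring atoms: N4 bears a formal plus charge and O7 a formal minus charge. C6 is drawn as a stereocentre with one hydrogen. C9 is a methylene end, double-bonded to C3. The right side again holds one molecule, now with no formal charges: a hydroxylamine ether in which O7 links the dimethylamino nitrogen N4 to an unsaturated six-carbon chain. On the product side, C9-O7 forms, which joins the oxygen to the terminal carbon of the former vinyl group. C6-N4 breaks, which takes the nitrogen off the carbon bearing the propyl chain. In the three-carbon unit, C9-C3 drops to a single bond and C3-C6 rises to a double bond. C6 has stopped being a stereocentre and is now an alkene carbon. The new double bond is drawn trans, with the propyl chain and C9 on opposite sides.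

The two reaction energies told here are taken between the reactant and the product, each at its lowest located minimum, as the product side's energy less the reactant side's; everything here is at B3LYP-D3(BJ)/def2-SVP in the gas phase, the geometries and harmonic frequencies too; the class is one in which one molecule becomes another.

For this step the calculation gives a reaction energy of -16.5 kcal/mol in electronic energy and of -16.9 kcal/mol with zero-point energy: its correction is -0.4 kcal/mol.

Every vibration keeps some energy even at absolute zero, its zero-point energy, and the correction is the change of that energy; as many molecules leave as entered, and what changes is how stiff the vibrations are.

Over all 17,607 computed steps in which one molecule becomes another, whatever their class, none larger than 26 non-hydrogen atoms, the correction has a median of 0.0 kcal/mol, and four in five lie between -0.9 kcal/mol and +1.9 kcal/mol; for any such step of a class not counted here the rule by the count of molecules lets the electronic reaction energy stand as the estimate; margin 1.9 kcal/mol.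

For the 91 steps counted in this class alone the correction has a median of -0.6 kcal/mol and spans -1.0 kcal/mol to -0.1 kcal/mol in four cases of five; the step told here stands inside that range.

Knowing the class sharpens the estimate: take 0.6 kcal/mol off the electronic reaction energy of a further step to reach the one with zero-point energy, margin 0.5 kcal/mol (how far that range reaches from its median: at least four in five of the counted steps stay within that margin); the two margins come from how far the corrections scatter; the error of the level itself is in neither; a class whose margin is over half of its median (0.5 kcal/mol on 0.6 kcal/mol) settles the correction's sign in four cases of five and leaves its size between -1.0 kcal/mol and -0.1 kcal/mol: the sign carries over, the amount does not.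

This step by the count of molecules: -16.5 kcal/mol unchanged, against -16.9 kcal/mol from the calculation, a gap of 0.4 kcal/mol, inside the count's margin of 1.9 kcal/mol.

By the class's median, -16.5 kcal/mol less 0.6 kcal/mol, the estimate for this step is -17.1 kcal/mol: a gap of 0.2 kcal/mol to the computed -16.9 kcal/mol, inside the class's margin of 0.5 kcal/mol; here the class's rule comes nearer.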